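Two bonds have to be made in `C=C/[CH:1]=[N+:6](/C)[O-:4].COC[C:8]#[CH:2]>>C=C[C@H:1]1[N:6](C)[O:4][C:8](COC)=[CH:2]1`, C1-C2 and O4-C8, and none is broken outright.

The step drawn here, read from left to right, is a 1,3-dipolar cycloaddition of a nitrone to an alkyne.

The nitrone holds three of the reacting atoms in a row: C1 is doubly bonded to N6, and N6 is singly bonded to O4. N6 carries a formal positive charge and O4 a formal negative charge. C1 bears one hydrogen and a vinyl group, and N6 bears a methyl group. The alkyne is terminal: C2 bears a hydrogen, and C8 bears a methoxymethyl group, in which a methylene links the triple bond to the ether oxygen and a methyl group ends the chain. The double bond of the vinyl group and the ether link stay as drawn.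

The two molecules are joined at their ends: C1 of the nitrone bonds to C2, the alkyne carbon with the hydrogen, and O4 bonds to C8, the alkyne carbon with the methoxymethyl group. C1-N6 drops to a single bond, and the triple bond C2-C8 is left as a double bond. N6-O4 is drawn single on both sides. At the saddle point the reacting atoms C1, N6, O4, C8 and C2 form a ring of five atoms.

What is new in the product is a five-membered ring with N6 and O4 as neighbours. C1 is a stereocentre bearing hydrogen, the vinyl group, N6 and C2; C8 now bears O4; and neither N6 nor O4 carries a formal charge.

Geometries from B3LYP-D3(BJ)/def2-SVP; on them electronic energies in the gas phase, barriers from the separated molecules. The barrier of this step: 9.0 kcal/mol at B3LYP-D3(BJ)/def2-SVP; 13.8 kcal/mol at B3LYP-D3(BJ)/def2-TZVP; the move, +4.8 kcal/mol. Of its class 194 steps are computed alike: for them that move has a median of +4.6 kcal/mol, and eight of ten lie between +3.8 kcal/mol and +5.4 kcal/mol: this step lies inside that span. For a next step of this class computed alike: add the class's median to the barrier at B3LYP-D3(BJ)/def2-SVP and allow for 0.8 kcal/mol: so near the sum came to the barrier at B3LYP-D3(BJ)/def2-TZVP in eight of ten or more of these steps. Tried on this step: 13.6 kcal/mol expected, 13.8 kcal/mol found at B3LYP-D3(BJ)/def2-TZVP: off by 0.2 kcal/mol, inside the allowance.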